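Two bonds have to be made and none has to be broken in `[CH:1]#[N+:7][CH2-:5].c1coc([C:9]#[CH:8])c1>>c1coc([C:9]2=[CH:8][CH2:5][N:7]=[CH:1]2)c1`: C1-C9 and C5-C8 are new on the product side. As drawn, from left to right, this step is a 1,3-dipolar cycloaddition of a nitrile ylide to an alkyne. The nitrile ylide is a chain of three heavy atoms: C1 carries one hydrogen and is triply bonded to N7, N7 bears a formal positive charge, and C5, a methylene end with a formal negative charge, is singly bonded to N7. The alkyne is a furan with an ethynyl group on the ring carbon next to the oxygen: C9 is joined to that ring carbon and bears no hydrogen, and C8, at the other end of the triple bond, carries one hydrogen. The new bonds link the two ends of the ylide to the two alkyne carbons, C1 to the furan-bearing C9 and the methylene carbon C5 to C8. The product is one molecule with a five-membered ring of one nitrogen and four carbons, running C1, N7, C5, C8, C9, with the furan ring on C9. The alkyne triple bond is a double bond between C9 and C8 in this ring, the ylide triple bond is a double bond between C1 and N7, and the product carries no formal charge. A reaction energy is the difference between the separate, relaxed molecules of the two sides; both levels are run on one set of geometries, from B3LYP-D3(BJ)/def2-SVP; electronic energies in the gas phase are used throughout. The reaction energy of this step is -93.8 kcal/mol at M06-2X/def2-TZVP, -97.8 kcal/mol at ωB97M-V/def2-TZVP, a shift of -4.0 kcal/mol. In this class, with 296 steps counted, the shift has a median of -4.8 kcal/mol, eight of ten from -5.7 kcal/mol to -4.2 kcal/mol; this step, one of those counted, lies over that span. With a further step of this class in hand, the estimate of the reaction energy at ωB97M-V/def2-TZVP is the value at M06-2X/def2-TZVP less 4.8 kcal/mol, with a margin of 0.9 kcal/mol (how far that span reaches from its median); the margin is on the shift between the two levels alone, not on how accurate either level is. Applied to this step, the rule turns -93.8 kcal/mol into -98.6 kcal/mol (less 4.8 kcal/mol), where ωB97M-V/def2-TZVP gives -97.8 kcal/mol; the two values lie 0.8 kcal/mol apart, inside the margin; since the margin is the span's longer side, a step beyond the end nearer the median can still lie inside it.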